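In `CC(=O)N(C)[C:9]1=[C:5](C)[CH2:3]S[CH2:1]1>>CC(=O)N(C)[c:9]1[c:5](C)[cH:3]s[cH:1]1.[H][H]` one bond has to be made, H3-H1, and two have to be broken, H3-C3 and C1-H1. As drawn, from left to right, this step is a loss of dihydrogen from a five-membered ring (a 1,4-elimination across the ring). The starting material, `CC(=O)N(C)[C:9]1=[C:5](C)[CH2:3]S[CH2:1]1`, is a five-membered ring of four carbons and one sulfur. C1 and C3 are the two methylene carbons on either side of the sulfur; H1 stands on C1 and H3 on C3. The other two ring atoms, C9 and C5, share the ring's one double bond. C9, bonded to C1, bears an amide nitrogen, and that nitrogen carries a methyl group and an acetyl group. C5, bonded to C3, bears a methyl group. H1 and H3 leave the ring as `[H][H]`, a molecule of dihydrogen. What is new in the product, the thiophene `CC(=O)N(C)[c:9]1[cH:1]s[cH:3][c:5]1C`, is a ring with two double bonds: C3-C5 and C9-C1 each rise to a double bond, C5-C9 drops to a single bond, and C1 and C3 now bear one hydrogen each. Geometries from B3LYP-D3(BJ)/def2-SVP; on them electronic energies in the gas phase, barriers from the reactant at its lowest located minimum. At M06-2X/def2-TZVP this step's barrier is 66.7 kcal/mol, at ωB97M-V/def2-TZVP 65.7 kcal/mol: a move by -1.0 kcal/mol. In its class, 266 steps computed alike, the same change comes to -1.1 kcal/mol in the median and to between -1.7 kcal/mol and -0.9 kcal/mol in eight of ten: this step lies inside that span. For a next step computed alike, put the ωB97M-V/def2-TZVP barrier at the M06-2X/def2-TZVP barrier plus the class's median, allowance 0.6 kcal/mol: no fewer than eight of ten counted steps lay within the allowance. By themselves this step's two barriers differ by 1.0 kcal/mol; after the median is added the sum, 65.6 kcal/mol, stands 0.1 kcal/mol away, within the allowance. The 266 steps counted include this step.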